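`CC(=O)/[CH:5]=[N+:9](/C)[O-:1].c1cncc(C[C:3]#[CH:6])c1`

A ring of five reacting atoms, C5, N9, O1, C3 and C6, carries the bond changes at the saddle point of the reaction `CC(=O)/[CH:5]=[N+:9](/C)[O-:1].c1cncc(C[C:3]#[CH:6])c1>>CC(=O)[C@H:5]1[N:9](C)[O:1][C:3](Cc2cccnc2)=[CH:6]1`. As drawn, from left to right, this step is a 1,3-dipolar cycloaddition of a nitrone to an alkyne. On the left, C5 bears the acetyl group and a hydrogen and is double-bonded to N9. N9 carries a methyl group and a formal positive charge, and it is bonded to O1, which has a formal negative charge. In the other molecule, the terminal carbon C6 is triply bonded to C3, and C3 bears a methylene group linked to the pyridine ring. Two bonds form, C5-C6 and O1-C3. C5-N9 drops to a single bond, and C6-C3 is drawn as a double bond on the right. The transition state is s-trans: the carbonyl group on C5 has its oxygen on the side of its bond to C5 away from the double bond C5-N9. The saddle point and the minima on both sides were optimised at B3LYP-D3(BJ)/def2-SVP, and every other level is a single point on those geometries. How high is the barrier at each level? What reaction energy does each level give? By how much does each barrier differ from the one at the level of the optimisation?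

Unless the sentence names something else, read every energy as electronic energy at B3LYP-D3(BJ)/def2-SVP in the gas phase and every barrier as measured from the separated molecules. The level of the optimisation gives a 4.9 kcal/mol barrier in electronic energy above the separated molecules at B3LYP-D3(BJ)/def2-SVP in the gas phase. Among the single points, the calculation finds an 8.0 kcal/mol barrier in electronic energy above the separated molecules at PBE0-D3(BJ)/def2-TZVP//B3LYP-D3(BJ)/def2-SVP in the gas phase. Another single point yields a 10.7 kcal/mol barrier in electronic energy above the separated molecules at M06-2X/def2-TZVP//B3LYP-D3(BJ)/def2-SVP in the gas phase. A series of three basis sets then opens with a 7.3 kcal/mol barrier in electronic energy above the separated molecules at ωB97X-D/def2-SVP//B3LYP-D3(BJ)/def2-SVP in the gas phase. Its second member gives a 12.1 kcal/mol barrier in electronic energy above the separated molecules at ωB97X-D/def2-TZVP//B3LYP-D3(BJ)/def2-SVP in the gas phase. The series closes with a 10.2 kcal/mol barrier in electronic energy above the separated molecules at ωB97X-D/6-311+G(d,p)//B3LYP-D3(BJ)/def2-SVP in the gas phase.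

Now the reaction energies, in the same order of levels. The optimisation level gives a -50.3 kcal/mol reaction energy in electronic energy between the separate, relaxed molecules of the two sides at B3LYP-D3(BJ)/def2-SVP in the gas phase. The next single point yields a -52.6 kcal/mol reaction energy in electronic energy between the separate, relaxed molecules of the two sides at PBE0-D3(BJ)/def2-TZVP//B3LYP-D3(BJ)/def2-SVP in the gas phase, and the one after it a -50.0 kcal/mol reaction energy in electronic energy between the separate, relaxed molecules of the two sides at M06-2X/def2-TZVP//B3LYP-D3(BJ)/def2-SVP in the gas phase. The series of three basis sets opens with a -56.5 kcal/mol reaction energy in electronic energy between the separate, relaxed molecules of the two sides at ωB97X-D/def2-SVP//B3LYP-D3(BJ)/def2-SVP in the gas phase. Next stands a -50.1 kcal/mol reaction energy in electronic energy between the separate, relaxed molecules of the two sides at ωB97X-D/def2-TZVP//B3LYP-D3(BJ)/def2-SVP in the gas phase, and the series closes with a -51.0 kcal/mol reaction energy in electronic energy between the separate, relaxed molecules of the two sides at ωB97X-D/6-311+G(d,p)//B3LYP-D3(BJ)/def2-SVP in the gas phase.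

The remaining question concerns the barrier at each level, taken level by level. With B3LYP-D3(BJ)/def2-SVP as the reference, PBE0-D3(BJ)/def2-TZVP//B3LYP-D3(BJ)/def2-SVP gives a barrier, counted from the separated molecules, that is 3.1 kcal/mol higher, in electronic energy in the gas phase. Next, with B3LYP-D3(BJ)/def2-SVP as the reference, M06-2X/def2-TZVP//B3LYP-D3(BJ)/def2-SVP gives a barrier, counted from the separated molecules, that is 5.8 kcal/mol higher, in electronic energy in the gas phase. In the series of three basis sets, with B3LYP-D3(BJ)/def2-SVP as the reference, ωB97X-D/def2-SVP//B3LYP-D3(BJ)/def2-SVP gives a barrier, counted from the separated molecules, that is 2.4 kcal/mol higher, in electronic energy in the gas phase. Then, with B3LYP-D3(BJ)/def2-SVP as the reference, ωB97X-D/def2-TZVP//B3LYP-D3(BJ)/def2-SVP gives a barrier, counted from the separated molecules, that is 7.2 kcal/mol higher, in electronic energy in the gas phase. Finally, with B3LYP-D3(BJ)/def2-SVP as the reference, ωB97X-D/6-311+G(d,p)//B3LYP-D3(BJ)/def2-SVP gives a barrier, counted from the separated molecules, that is 5.3 kcal/mol higher, in electronic energy in the gas phase.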